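Take the structures as drawn and ask which groups sit on or next to the reacting atoms: `FC(F)(F)[C:2](=[O:8])[N-:7][N+:4]#[C:3]c1ccccc1>>FC(F)(F)[c:2]1[o:8][c:3](-c2ccccc2)[n:4][n:7]1`. The step drawn here, read from left to right, is a ring closure of an N-acyl nitrile imine to a 1,3,4-oxadiazole.

Read the left-hand molecule along its chain with me. You start at O8, the oxygen of a carbonyl group, double-bonded to C2. What else does C2 carry? A trifluoromethyl group on one side and N7 on the other. N7 is drawn with a formal negative charge and has two neighbours, C2 and N4. N4 carries a formal positive charge and is joined to C3 by a triple bond. C3 stands at the far end of the chain and bears a phenyl group. That gives you an open chain of five atoms, O8, C2, N7, N4 and C3, with the two formal charges on neighbouring nitrogens and a neutral molecule overall.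

Which atoms have to meet? The two ends of that chain, O8 and C3. There is one molecule on the left and one on the right, and every atom of the product is already present in the reactant. C3-O8 forms, and it is the one new bond in the step. Does anything break? As drawn, the answer is no: the nitrogen-nitrogen bond stays in place, and the other changes are changes of bond order. C2-O8 drops to a single bond. N7-C2 rises to a double bond. C3-N4 drops from a triple to a double bond.

What is new on the right is a five-membered ring of C2, O8, C3, N4 and N7, closed by C3-O8. C2 keeps its trifluoromethyl group, C3 keeps its phenyl group, and N4 and N7 now carry no formal charge.

Counted from the reactant at its lowest located minimum; in this class one molecule passes through the saddle point; all at B3LYP-D3(BJ)/def2-SVP, geometries and harmonic frequencies too, as an ideal gas at 298.15 K and 1 atm. From electronic to Gibbs free energy a barrier adds three changes: zero-point energy, thermal enthalpy, and entropy times minus the temperature. This reaction's barrier: 7.6 kcal/mol in electronic energy, 8.4 kcal/mol in free energy; the correction is +0.8 kcal/mol. One molecule keeps its translation and nearly all its rotation: the entropy term alone comes to +1.9 kcal/mol. 97 reactions counted for the class: a median correction of +0.8 kcal/mol, four in five between +0.4 kcal/mol and +1.4 kcal/mol; here it lies inside that range. A margin of 0.6 kcal/mol around the electronic barrier plus 0.8 kcal/mol took in at least four in five of these reactions: keep it for a further reaction. Here: 7.6 kcal/mol plus 0.8 kcal/mol makes 8.4 kcal/mol, against 8.4 kcal/mol computed: 0.0 kcal/mol apart, inside the margin.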